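What does a methyl group on the diazo carbon do to the barrier when a diazo compound adds across this alkyne?

Let us begin with the drawing. Take the hydrogen member: `[CH2:7]=[N+:8]=[N-:5].Brc1ccc(C[C:2]#[CH:6])cc1>>Brc1ccc(C[C:2]2=[CH:6][N:5]=[N:8][CH2:7]2)cc1`. C7 is the diazo carbon and carries two hydrogens, and N8 stands between C7 and N5. On the alkyne, C6 carries one hydrogen and C2 carries the benzyl group. Two bonds form, C7-C2 and N5-C6, and they close a ring of five atoms. The methyl member puts a methyl group in place of one hydrogen on C7: `C[CH:7]=[N+:8]=[N-:5]`. The change therefore sits directly on C7, one end of a new bond.

From these structures alone, one would expect two effects to pull against each other. The forecaster reasoned that the methyl group would raise the filled orbital of the dipole and lower the barrier. Against that, the forecaster argued that the new C7-C2 bond would bring the methyl group close to the benzyl group on C2. It judged that this cost would outweigh the electronic gain. The forecaster concluded that the hydrogen member would have the lower barrier, and it guessed a figure for the gap.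

The setting, unless another is named: electronic energy, ωB97M-V/def2-TZVP//B3LYP-D3(BJ)/def2-SVP, the gas phase, with a barrier measured from the separated molecules. The blind forecast that the hydrogen member would have the lower barrier does not hold: the barrier in electronic energy above the separated molecules at ωB97M-V/def2-TZVP//B3LYP-D3(BJ)/def2-SVP in the gas phase for the hydrogen member, 16.6 kcal/mol, is higher than that for the methyl member, 13.9 kcal/mol. On the size of the gap, the blind forecast of 1.5 kcal/mol for the gap by which the hydrogen member would lie below the other, both barriers taken in electronic energy above the separated molecules at ωB97M-V/def2-TZVP//B3LYP-D3(BJ)/def2-SVP in the gas phase, came out 4.2 kcal/mol too large. The barrier in electronic energy above the separated molecules at ωB97M-V/def2-TZVP//B3LYP-D3(BJ)/def2-SVP in the gas phase of the methyl member lies 2.7 kcal/mol below that of the hydrogen member.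

Now let us look inside each transition state. By bond order is meant the Wiberg bond order in the IAO basis, by charge the IAO charge, at B3LYP-D3(BJ)/def2-SVP. The methyl group stands on C7. The next bond to ask about is C7-C2. The hydrogen member shows a C7-C2 distance of 2.24 Å at the transition state of the hydrogen member, and the methyl member shows a C7-C2 distance of 2.27 Å at the transition state of the methyl member. On C7 itself, the charge on C7 at the transition state of the hydrogen member, -0.30 e, is more negative than that at the transition state of the methyl member, -0.13 e. Then come the other forming bond and the remaining atoms: the two members are about the same in the N5-C6 distance, the charge on N5, the charge on C2 and the charge on C6, all at the transition state. The transition state is early in both members.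

At the far end of the path, the reaction energy in electronic energy between the separate, relaxed molecules of the two sides at ωB97M-V/def2-TZVP//B3LYP-D3(BJ)/def2-SVP in the gas phase for the hydrogen member, -56.7 kcal/mol, is higher than that for the methyl member, -59.3 kcal/mol. One more pair of barriers closes the answer: the barrier in electronic energy above the separated molecules at B3LYP-D3(BJ)/def2-SVP in the gas phase for the methyl member, 10.5 kcal/mol, is lower than that for the hydrogen member, 13.1 kcal/mol.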